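What is the barrier of this step, and which number do I quote when one saddle point can carry several?

Let's start with the drawing: `Fc1ccc(-[c:10]2[cH:11][cH:5][c:3]([O:4][CH2:6][CH:1]=[CH2:13])[cH:12][cH:8]2)cc1>>Fc1ccc([C:10]2=[CH:11][C@@H:5]([CH2:13][CH:1]=[CH2:6])[C:3](=[O:4])[CH:12]=[CH:8]2)cc1`. On the left, ring carbon C3 carries the ether oxygen O4, and O4 carries the allyl chain of C6, C1 and C13. C5 is the ring carbon next to C3, and C10, across the ring from C3, bears the fluorophenyl group. On the right, C13 sits on C5, now a tetrahedral carbon, and C3 is a carbonyl carbon. C5-C13 forms and O4-C6 breaks.

The step drawn here, read from left to right, is a Claisen-type [3,3]-sigmatropic rearrangement of an allyl vinyl or allyl aryl ether, sulfide or amine.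

At the transition state six of the labelled atoms form a ring, and its shape is a chair.

Before any calculation, what would you guess? The forecaster reasoned that the ring must partly surrender its aromatic character at the transition state. It assumed the fluorophenyl group would act as a mildly conjugating substituent. It expected a barrier very much like that of the parent aryl allyl ether. The forecaster judged that a strong carbonyl and a new carbon-carbon single bond would largely compensate for the lost ring stabilization. It expected the product to end up roughly level with the reactant and slightly downhill in electronic energy.

Now for the numbers. Barriers are counted from the reactant at its lowest located minimum; unless something else is named they are given in electronic energy, in the gas phase, at ωB97M-V/def2-TZVP//B3LYP-D3(BJ)/def2-SVP.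

The calculation places the saddle point at a barrier of 40.5 kcal/mol in electronic energy above the reactant at its lowest located minimum at ωB97M-V/def2-TZVP//B3LYP-D3(BJ)/def2-SVP in the gas phase. The blind forecast of 32.0 kcal/mol for the barrier in electronic energy above the reactant at its lowest located minimum at ωB97M-V/def2-TZVP//B3LYP-D3(BJ)/def2-SVP in the gas phase was 8.5 kcal/mol too low.

From that bare electronic value, let's walk through the kinds of energy. The first stop is a barrier of 39.0 kcal/mol in electronic energy with zero-point energy above the reactant at its lowest located minimum at ωB97M-V/def2-TZVP//B3LYP-D3(BJ)/def2-SVP in the gas phase. Next comes a barrier of 38.7 kcal/mol in enthalpy above the reactant at its lowest located minimum at ωB97M-V/def2-TZVP//B3LYP-D3(BJ)/def2-SVP in the gas phase. The free energy then appears as a barrier of 40.1 kcal/mol in free energy (harmonic, 1 atm) above the reactant at its lowest located minimum at ωB97M-V/def2-TZVP//B3LYP-D3(BJ)/def2-SVP in the gas phase. Its counterpart with treated low modes is a barrier of 39.6 kcal/mol in free energy (low modes after Grimme, 1 atm) above the reactant at its lowest located minimum at ωB97M-V/def2-TZVP//B3LYP-D3(BJ)/def2-SVP in the gas phase.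

The standard state of a free energy is the reference concentration of the dissolved species, to which its value is tied. With that reference, the harmonic treatment shows a barrier of 40.1 kcal/mol in free energy (harmonic, 1 M) above the reactant at its lowest located minimum at ωB97M-V/def2-TZVP//B3LYP-D3(BJ)/def2-SVP in the gas phase. The Grimme treatment shows a barrier of 39.6 kcal/mol in free energy (low modes after Grimme, 1 M) above the reactant at its lowest located minimum at ωB97M-V/def2-TZVP//B3LYP-D3(BJ)/def2-SVP in the gas phase.

And where does the count begin? Another starting point is the minimum where the path itself begins. Counted from there, the calculation has a barrier of 39.9 kcal/mol in electronic energy above the minimum at the reactant end of the path at ωB97M-V/def2-TZVP//B3LYP-D3(BJ)/def2-SVP in the gas phase.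

Finally, where does the step lead?

The step shows a 10.9 kcal/mol reaction energy in electronic energy between the minima at the two ends of the path at ωB97M-V/def2-TZVP//B3LYP-D3(BJ)/def2-SVP in the gas phase. The path has a 12.7 kcal/mol reaction energy in electronic energy between the minima at the two ends of the path at B3LYP-D3(BJ)/def2-SVP in the gas phase. The molecules have a 9.8 kcal/mol reaction energy in electronic energy between the separate, relaxed molecules of the two sides at ωB97M-V/def2-TZVP//B3LYP-D3(BJ)/def2-SVP in the gas phase. The blind forecast of -2.0 kcal/mol for the reaction energy in electronic energy between the separate, relaxed molecules of the two sides at ωB97M-V/def2-TZVP//B3LYP-D3(BJ)/def2-SVP in the gas phase was 11.8 kcal/mol too low.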